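Let us begin with what stands on the board: `Clc1ccccc1N1[CH2:3][CH:8]=[CH:6][CH2:5]1>>Clc1ccccc1-n1[cH:3][cH:8][cH:6][cH:5]1.[H][H]`. On the left we have `Clc1ccccc1N1[CH2:3][CH:8]=[CH:6][CH2:5]1`, a five-membered ring with one nitrogen in it. That nitrogen carries a benzene ring, and the benzene ring has a chlorine on the carbon next to the one bound to nitrogen. C3 and C5 flank the nitrogen. C3 carries H3 and C5 carries H5, and no other substituent sits on C3, C8, C6 or C5. C8 and C6 hold the double bond of the ring. On the right we write `Clc1ccccc1-n1[cH:3][cH:8][cH:6][cH:5]1` and `[H][H]`. H3-C3 and C5-H5 break, and H3-H5 forms, so two bonds break and one forms.

The step drawn here, read from left to right, is a loss of dihydrogen from a five-membered ring (a 1,4-elimination across the ring).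

Before any number, we take up the reasoning of a forecaster who had no calculation to look at. The forecaster reasoned that breaking two carbon-hydrogen bonds to make one hydrogen-hydrogen bond should cost a good deal. It thought the gain from the new ring would pay back only part of that. The nitrogen lone pair should help somewhat, and the forecaster expected the aryl group to draw part of that pair away. The forecaster reasoned that the two carbon-hydrogen bonds would lengthen together with the forming hydrogen-hydrogen bond because it mistakenly took the aryl group to be remote from both; that group in fact sits on the nitrogen bonded to C3 and C5. The forecaster expected one transition state and no intermediate on the path. The forecaster reasoned that a nearly balanced step would have its transition state roughly midway.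

Now we turn to the calculation. The level is B3LYP-D3(BJ)/def2-SVP in the gas phase, the energies are given in electronic energy and a barrier is counted from the minimum at the reactant end of the path, unless something else is named. The charges are IAO charges and the bond orders are of Wiberg's kind, in the IAO basis.

We put our finger on H3 and H5 and on their carbons, C3 and C5: 4% into the stretch of the path in which the bonds change, the electronic energy at B3LYP-D3(BJ)/def2-SVP in the gas phase stands at 24.9 kcal/mol above the minimum at the reactant end of the path; H3-H5 is 1.66 Å long (bond order 0.05), H3-C3 is 1.19 Å long (0.86), C5-H5 is 1.20 Å long (0.85).

Where does the transition state lie? 35% of the stretch of the path in which the bonds change lies before the transition state. For the height of that saddle point the calculation gives a barrier of 50.8 kcal/mol at ωB97M-V/def2-TZVP//B3LYP-D3(BJ)/def2-SVP in the gas phase, in electronic energy, above the minimum at the reactant end of the path. Beside it stands a barrier of 50.1 kcal/mol at B3LYP-D3(BJ)/def2-SVP in the gas phase, in electronic energy, above the minimum at the reactant end of the path. The blind forecast of 43.0 kcal/mol for the barrier in electronic energy above the minimum at the reactant end of the path at B3LYP-D3(BJ)/def2-SVP in the gas phase lies 7.1 kcal/mol under the calculated value.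

As for the shape of the path, the blind forecast that the path would run in one stage holds: the path has a single stage. The blind forecast that the transition state would be central holds: at the transition state the three forming and breaking bonds stand, on average, at 45% of their change in bond order; under 40% counts as early and over 60% as late, so it is central; the per cent of the stretch measures something else, the place on the way.

Do the bonds change together or one after the other? Along the path C5-H5 and H3-C3 change together. On the sequence, the blind forecast that the two bonds would change together along the path is left without a verdict here.

Now H3-H5 comes back into view, beside H3-C3 and C5-H5: 77% into the stretch of the path in which the bonds change, the electronic energy at B3LYP-D3(BJ)/def2-SVP in the gas phase stands at 29.4 kcal/mol above the minimum at the reactant end of the path; H3-H5 is 0.78 Å long (bond order 0.87), H3-C3 is 1.93 Å long (0.09), C5-H5 is 1.94 Å long (0.09).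

From the point at 77% of that stretch the energy has 22.9 kcal/mol yet to fall to the minimum at the product end of the path. We close with a 6.5 kcal/mol reaction energy at B3LYP-D3(BJ)/def2-SVP in the gas phase, in electronic energy, between the minima at the two ends of the path.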